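Which bonds have to be made and broken in `C[C:6](C)(c1cccc([N+](=O)[O-])c1)[c:9]1[n:5][o:3][c:7](=O)[o:4]1>>C[C:6](C)(c1cccc([N+](=O)[O-])c1)[N:5]=[C:9]=[O:4].O=[C:7]=[O:3]`, between which labelled atoms, and what stands at those atoms?

The step drawn here, read from left to right, is a loss of carbon dioxide from a dioxazolone to an isocyanate (the Lossen type).

The bond to be made is C6-N5, and the bonds to be broken are C6-C9, N5-O3 and C7-O4: one forms, three break. The reactant is one molecule that holds a five-membered ring of two carbons, one nitrogen and two oxygens. Read round that ring, the atoms run C9, N5, O3, C7, O4, and O4 closes back onto C9. C7 stands between the two ring oxygens and carries a third oxygen, unlabelled, as a carbonyl group. C9 is the ring carbon with the substituent, whose attached atom is C6. C6 carries two methyl groups and a benzene ring, and that benzene ring has a nitro group meta to the carbon bonded to C6. On the product side stand two separate molecules. The cuts at N5-O3 and C7-O4 divide the ring into two parts: one holds O3 and C7, the other N5, C9 and O4. The part with N5 becomes the isocyanate, in which C6 passes from C9 to N5. Its chain reads C6, N5, C9, O4, and C9-O4 rises to a double bond. The part with C7 becomes carbon dioxide, in which O3-C7 rises to a double bond and the unlabelled oxygen is the second oxygen on C7.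

Each reaction energy is taken between the separate, relaxed molecules of the two sides; the two levels differ in how the energy is computed, not in the structures: the geometries are those of B3LYP-D3(BJ)/def2-SVP; the energies are electronic, in the gas phase.

This step's reaction energy reads -42.4 kcal/mol at B3LYP-D3(BJ)/def2-SVP and -39.3 kcal/mol at ωB97M-V/def2-TZVP, a shift of +3.1 kcal/mol.

In this class, with 256 steps counted, the median shift is +3.1 kcal/mol, with eight of ten between +2.8 kcal/mol and +3.5 kcal/mol; this step is among those counted and lies inside that span.

Given a further step of the class, the class's rule gives that step's reaction energy at ωB97M-V/def2-TZVP as the one at B3LYP-D3(BJ)/def2-SVP plus 3.1 kcal/mol, allowing 0.4 kcal/mol, as far as that span reaches from the median; the margin is on the shift between the two levels alone, not on how accurate either level is.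

Worked on this step, -42.4 kcal/mol plus 3.1 kcal/mol makes -39.3 kcal/mol: the value at ωB97M-V/def2-TZVP, to the tenth.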